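What could the forecaster see? The drawn structures, the list of changing bonds, the level and the medium. What not? Any number from the calculation. I put myself in the same seat and read the drawing.

The reactant is `C[O:3][N:5](O)[O:2][CH2:4]O`. N5 carries three oxygens. One is a hydroxyl oxygen. One is O3, which bears a methyl group. One is O2, which is bonded to C4, a methylene carbon with a hydroxyl group of its own. The products are `C[O:3][CH2:4]O` and `O[N:5]=[O:2]`. I compare the two sides. C4-O3 forms. C4-O2 breaks. N5-O3 breaks. N5-O2 rises to a double bond. The four reacting atoms C4, O2, N5 and O3 form a ring of four atoms at the saddle point. That much I can commit to from the drawing alone.

Now the forecaster's reasoning. The forecaster reasoned that the hydroxyl oxygen on the migrating carbon would steady positive charge building there as its old bond to oxygen stretched. It reasoned that the departing oxygen should be a good leaving group, since the nitrogen beside it could take up the released electrons in a double bond. The forecaster thought the nitrogen-oxygen single bonds weak and the new bonds strong, so it expected a strongly exothermic step. From that the forecaster inferred an early transition state, with the breaking carbon-oxygen bond expected to be only partly stretched and the breaking nitrogen-oxygen bond expected to be only beginning to lengthen. The forecaster argued that these features should soften the cost of the four-membered ring, so the barrier was expected to be moderate.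

I turn to the geometry. At the saddle point the calculation gives 2.38 Å for C4-O3 and 2.27 Å for C4-O2 and 1.59 Å for N5-O3 at the transition state. On the two distances at carbon: C4-O2 at the transition state, 2.27 Å, is shorter than C4-O3, 2.38 Å.

Next I want bond orders, and I need to know what the words mean: by bond order is meant the Wiberg bond order in the IAO basis, by charge the IAO charge, at B3LYP-D3(BJ)/def2-SVP on the data set's geometries. The calculation gives C4-O2 with a bond order of 0.30 at the transition state and C4-O3 with a bond order of 0.22. On the nitrogen side it gives N5-O3 with a bond order of 0.73 and N5-O2 with a bond order of 1.29. How far has each bond come? For the bond that breaks at carbon, C4-O2 has made 67% of its change in bond order. For the other two, C4-O3 has made 22% of its change in bond order, and N5-O3 has made 24% of its change in bond order. Across them, on average the three forming and breaking bonds stand at 38% of their change in bond order. The charges at carbon and its leaving oxygen are 0.09 e on C4 and -0.49 e on O2.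

Now the energies. I fix the convention: the level is B3LYP-D3/TZVP in the gas phase and the energies are given in electronic energy, unless something else is named; a barrier is counted from the reactant as the data set optimised it on its own. The RGD1 data set reports no path followed from this saddle point at a DFT level; it assigned the saddle point to this reaction with a trained classifier; the energies, at B3LYP-D3/TZVP, are the set's own, and the bond orders and charges are ours, at B3LYP-D3(BJ)/def2-SVP on the set's geometries. For the forward direction the calculation gives a 48.0 kcal/mol barrier in electronic energy at B3LYP-D3/TZVP in the gas phase (above the reactant as the data set optimised it on its own). Between the two sides it gives a -26.6 kcal/mol reaction energy in electronic energy at B3LYP-D3/TZVP in the gas phase (between the molecules of the two sides, each as the data set optimised it on its own). For the way back it gives a 74.6 kcal/mol reverse barrier in electronic energy at B3LYP-D3/TZVP in the gas phase (above the separate products, each as the data set optimised it on its own).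

I go through the verdicts one by one. On the look of the saddle point: the blind forecast that the transition state would be early holds: the saddle point is early. On the nitrogen-oxygen distance: the blind forecast of 1.65 Å for N5-O3 at the transition state came out 0.06 Å too long, which counts as a hit. On the carbon-oxygen distance: the forecast of 1.95 Å for C4-O2 came out 0.32 Å too short. On the height: the blind forecast of 28.0 kcal/mol for the barrier in electronic energy at B3LYP-D3/TZVP in the gas phase (above the reactant as the data set optimised it on its own) came out 20.0 kcal/mol too low.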